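The methyl member: `Clc1ccc(/[CH:6]=[S+:3]/[O-:4])cc1.C[C:7]#[CH:5]>>C[C:7]1=[CH:5][C@H:6](c2ccc(Cl)cc2)[S:3][O:4]1`

The bromo member: `Clc1ccc(/[CH:6]=[S+:3]/[O-:4])cc1.Br[C:7]#[CH:5]>>Clc1ccc([C@H:6]2[S:3][O:4][C:7](Br)=[CH:5]2)cc1`

The two reactions shown share their class: either one, taken from left to right as drawn, is a 1,3-dipolar cycloaddition of a sulfine (a thiocarbonyl oxide) to an alkyne.

Both members start from the same sulfine: C6 carries a hydrogen and a para-chlorophenyl group and is double-bonded to S3, and S3 carries O4, with a formal positive charge on S3 and a formal negative charge on O4. Its partner on the left-hand side is a terminal alkyne, with a hydrogen on C5 and a triple bond between C5 and C7. The right-hand side of each reaction is one molecule, a five-membered ring running C6, C5, C7, O4, S3 and back to C6. Two bonds form in both reactions: C6-C5 and O4-C7. C6-S3 drops to a single bond, and C5-C7 is a double bond on the right-hand side where the left-hand side has the triple bond. The formal charges on S3 and O4 are gone. No bond is gone outright: each pair of atoms joined on the left-hand side is still joined on the right-hand side. The one changed group sits on C7 on both sides: a methyl group in the methyl member, a bromine atom in the bromo member. It stands directly on an atom whose bonds change, the carbon that takes the new bond to O4, and next to C5.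

The four reaction energies are electronic energies, computed for the gas phase; for both members the reaction energy is taken between the separate, relaxed molecules of the two sides, right-hand side less left-hand side; a difference of 1.0 kcal/mol or less is too close to call; above that, the lower reaction energy is the more negative or less positive one; the structures of reactants and products were optimised once, at B3LYP-D3(BJ)/def2-SVP, and both levels use them.

At B3LYP-D3(BJ)/def2-SVP, -62.5 kcal/mol is computed as the reaction energy of the methyl member, -65.7 kcal/mol as that of the bromo member: a difference of 3.2 kcal/mol, and the bromo member lies lower.

At B3LYP-D3(BJ)/def2-TZVP the methyl member shows a reaction energy of -45.2 kcal/mol, the bromo member one of -49.0 kcal/mol, so that the bromo member lies 3.8 kcal/mol lower.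

Run the bromo member's reaction forwards and the methyl member's backwards, on paper: the energy of that exchange is the bromo member's reaction energy less the methyl member's.

The shifts from B3LYP-D3(BJ)/def2-SVP to B3LYP-D3(BJ)/def2-TZVP are +17.3 kcal/mol (the methyl member) and +16.7 kcal/mol (the bromo member); the difference between the two changes by 0.6 kcal/mol, from -3.2 kcal/mol to -3.8 kcal/mol.

Within the class (566 counted pairs from 461 reactions), a reaction energy shifts by 18.9 kcal/mol in the median, a difference by 0.6 kcal/mol (sizes only); eight in ten differences change by 1.3 kcal/mol at most; a lower member is named at B3LYP-D3(BJ)/def2-SVP in 435 pairs; at B3LYP-D3(BJ)/def2-TZVP that member stays lower in 389, gives way in none, and the call is too close in 46; this pair was itself counted.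

In the case of one more pair from this class, take the difference as it stands at B3LYP-D3(BJ)/def2-SVP and use that value at B3LYP-D3(BJ)/def2-TZVP: eight pairs out of ten stay within 1.3 kcal/mol; the ranking is kept in 389 of 435 ranked pairs; single reaction energies are shifted at least twice as much, 18.9 kcal/mol against 0.6 kcal/mol in the median; the accuracy of either level is not what these counts test.

Carried over unchanged, this pair's difference would be off by 0.6 kcal/mol, within the 1.3 kcal/mol allowed; and the bromo member keeps the lower reaction energy from B3LYP-D3(BJ)/def2-SVP to B3LYP-D3(BJ)/def2-TZVP.

How often such an estimate holds was counted on some computed cases of the class; for further cases it may hold less often.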